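`COC(OC)[C:9](=[C:7]=[O:8])[C:10](C)=[O:3].C[C:5]#[CH:4]`

Let us begin with what the board shows. Each ketene has an acetyl group and the ketene unit on one carbon, C9, and its partner is propyne, `[CH:4]#[C:5]C`. The acetyl oxygen O3 must bond to C5, the alkyne carbon that carries the methyl group, and the ketene carbon C7 must bond to C4, the terminal alkyne carbon. The product drawn for the dimethoxymethyl member, `COC(OC)[c:9]1[c:10](C)[o:3][c:5](C)[cH:4][c:7]1=[O:8]`, has a six-membered ring.

One thing varies: the group on C9. The dimethoxymethyl member starts from `COC(OC)[C:9](=[C:7]=[O:8])[C:10](C)=[O:3]`, the cyclopentyl member from `C[C:10](=[O:3])[C:9](=[C:7]=[O:8])C1CCCC1`. C9 forms no new bond, and it stands directly beside C7, which does, and beside C10, the carbon that holds O3.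

What should this change do? The forecaster reasoned that the ketene would be the electron-poor partner and propyne the mildly electron-rich one. It expected anything that drains density from the ketene to lower the barrier. It thought that the cyclopentyl group would push a little density back into the conjugated system. The dimethoxymethyl group should pull density out of C9, and it should make the two termini more electrophilic. The forecaster thought that neither group would impose a decisive penalty on the approaching alkyne. It concluded that the pull of the dimethoxymethyl group would dominate and give that member the lower barrier.

What follows is electronic energy at ωB97M-V/def2-TZVP on geometries from B3LYP-D3(BJ)/def2-SVP in the gas phase wherever nothing else is named, with each barrier counted from the separated molecules. On the order of the two barriers, the blind forecast that the dimethoxymethyl member would have the lower barrier holds: the barrier in electronic energy above the separated molecules at ωB97M-V/def2-TZVP//B3LYP-D3(BJ)/def2-SVP in the gas phase for the cyclopentyl member, 22.8 kcal/mol, is higher than that for the dimethoxymethyl member, 20.8 kcal/mol. From one member to the other, the barrier in electronic energy above the separated molecules at ωB97M-V/def2-TZVP//B3LYP-D3(BJ)/def2-SVP in the gas phase of the cyclopentyl member lies 2.0 kcal/mol above that of the dimethoxymethyl member. On the size of that gap, the blind forecast of 1.5 kcal/mol for the gap by which the dimethoxymethyl member would lie below the other, both barriers taken in electronic energy above the separated molecules at ωB97M-V/def2-TZVP//B3LYP-D3(BJ)/def2-SVP in the gas phase, came out 0.5 kcal/mol too small, which counts as a hit.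

Now we go to the two transition states and take the forming bonds one at a time. By bond order is meant the Wiberg bond order in the IAO basis, by charge the IAO charge, at B3LYP-D3(BJ)/def2-SVP. The group stands on C9, beside C7. The bond to ask about is C7-C4, and then O3-C5. Reading each member in turn, at the transition state of the dimethoxymethyl member, O3-C5 is less advanced than C7-C4, and C7-C4 is further along than O3-C5 at the transition state of the cyclopentyl member. Where on the path do these saddle points sit? The transition state is early in both members. Next we set the reacting atoms of the two members side by side: the two members are about the same in the share of its change in bond order that O3-C5 has made, the share of its change in bond order that C7-C4 has made, the charge on O3, the charge on C7, the charge on C5 and the charge on C4, all at the transition state.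

Where does the step end? The reaction energy in electronic energy between the separate, relaxed molecules of the two sides at ωB97M-V/def2-TZVP//B3LYP-D3(BJ)/def2-SVP in the gas phase for the dimethoxymethyl member, -59.5 kcal/mol, and that for the cyclopentyl member, -59.0 kcal/mol, are about the same. We close with the barriers at the level of the geometries, where the barrier in electronic energy above the separated molecules at B3LYP-D3(BJ)/def2-SVP in the gas phase for the dimethoxymethyl member, 13.7 kcal/mol, is lower than that for the cyclopentyl member, 16.3 kcal/mol.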